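On seeing `C1CC1[N+:1](=[CH2:8])[O-:9].CO/[CH:7]=[CH:6]/C>>CO[C@H:7]1[O:9][N:1](C2CC2)[CH2:8][C@@H:6]1C`, the forecaster thought of the polarity of the double bond that bears the methoxy group.

The step drawn here, read from left to right, is a 1,3-dipolar cycloaddition of a nitrone to an alkene.

Partner A is `[CH2:8]=[N+:1]([O-:9])C1CC1`, which bears N1, C8 and O9, and partner B is `C/[CH:6]=[CH:7]/OC`, which bears C6 and C7.

What can be read from the drawing alone? In partner A, C8 is a methylene end joined to N1, and N1 carries the formal positive charge, the cyclopropyl ring and O9, which has the formal negative charge. In partner B, C7 bears the methoxy group and C6 bears the methyl group. Two bonds must form, C8-C6 and O9-C7. C8-N1 drops to a single bond, and C6-C7 drops to a single bond. The product `CO[C@H:7]1[O:9][N:1](C2CC2)[CH2:8][C@@H:6]1C` has a five-membered ring. Walking round that ring, one meets C7, O9, N1, C8 and C6.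

The forecaster reasoned that the methoxy group would leave C7 as the electron-poor end of the alkene and C6 as the nucleophilic end. It reasoned that C8 would be the electrophilic end of partner A and O9 the nucleophilic end. The forecaster concluded that partner B should donate into partner A. From that polarity one would expect C8-C6 to be the shorter contact at the transition state and O9-C7 the longer one. The forecaster judged that the barrier above the complex of the partners should be kept down by the bare carbon C8, with a small penalty from the methyl on C6. It expected a transition state early on the path, since the reaction should give off much energy and the forming bonds should still be long.

Does a single saddle point link the two sides, and what does it look like? Along the path the bonds change in one stage, and the saddle point carries a single imaginary frequency of 405i cm-1.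

How close have the reacting atoms come? The optimised structure has C8-C6 measuring 2.06 Å at the transition state. The forecast of 2.15 Å for C8-C6 came out 0.09 Å too long, which counts as a hit. For the carbon-oxygen contact, the same structure has O9-C7 measuring 2.26 Å. The forecast of 2.35 Å for O9-C7 came out 0.09 Å too long, which counts as a hit. Distances need an end point to be read against, and the ring has C8-C6 measuring 1.53 Å at the product end of the path and O9-C7 measuring 1.41 Å.

How much bonding do those contacts amount to? The charges are IAO charges and the bond orders are of Wiberg's kind, in the IAO basis, at B3LYP-D3(BJ)/def2-SVP. The bond order of C8-C6 at the transition state, 0.45, is larger than that of O9-C7, 0.27. In the old frame of the two partners, the saddle point has a C8-N1 bond order of 1.33 at the transition state, a C6-C7 bond order of 1.42 and an N1-O9 bond order of 1.17.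

What does the motion across the saddle point involve? Of the stretching of the two forming bonds in the imaginary mode, C8-C6 makes up 75%, and the structure has a synchronicity of 0.76 at the transition state.

How far have the forming bonds come, measured against the ring? C8-C6 has made 45% of its change in bond order at the transition state, and O9-C7 has made 28% of its change in bond order. On average the two forming bonds stand at 36% of their change in bond order. The blind forecast that the transition state would be early holds: the transition state is early.

Which partner gives and which takes at this point? Partner B has given up 0.12 e of charge at the transition state, and partner A has taken up 0.12 e of charge at the transition state. The frontier levels come next, with the HOMO of partner B at -5.8 eV at B3LYP-D3(BJ)/def2-SVP and the LUMO of partner A at -0.7 eV at B3LYP-D3(BJ)/def2-SVP. The gap from the HOMO of partner B to the LUMO of partner A at B3LYP-D3(BJ)/def2-SVP, 5.1 eV, is smaller than the gap from the HOMO of partner A to the LUMO of partner B at B3LYP-D3(BJ)/def2-SVP, 7.0 eV.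

All of that concerns shape and charge, and the cost of the step is still open. An energy scale has to be fixed for that question: here the level is ωB97M-V/def2-TZVP//B3LYP-D3(BJ)/def2-SVP in the gas phase, energies are told in electronic energy and a barrier is measured from the complex of the two partners, save where something else is named. From one end of the path to the other, the calculation gives a reaction energy of -32.2 kcal/mol between the minima at the two ends of the path, in electronic energy at ωB97M-V/def2-TZVP//B3LYP-D3(BJ)/def2-SVP in the gas phase.

What does it take to bend the partners into their saddle-point shapes, and what do they get back from each other? The 14.9 kcal/mol of electronic energy to distort partner A, the 11.3 kcal/mol of electronic energy to distort partner B and the electronic interaction energy of -19.2 kcal/mol between them add up to the barrier of 7.0 kcal/mol in electronic energy above the separated molecules at B3LYP-D3(BJ)/def2-SVP in the gas phase. The other starting point brings a 13.7 kcal/mol barrier above the complex of the two partners, in electronic energy at B3LYP-D3(BJ)/def2-SVP in the gas phase. The depth of the complex is no sharp number here: in a double-zeta basis close partners borrow each other's basis functions, and that lowers both the complex and the transition state by a few kcal/mol against the separated molecules.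

Does the surrounding medium matter for that climb? At B3LYP-D3(BJ)/def2-SVP, in electronic energy, the SMD (solvation model based on density) continuum model of acetonitrile in place of the gas phase raises the barrier, counted from the separated molecules, by 2.5 kcal/mol. For the other solvent, at B3LYP-D3(BJ)/def2-SVP, in electronic energy, the SMD (solvation model based on density) continuum model of toluene in place of the gas phase raises the barrier, counted from the separated molecules, by 1.8 kcal/mol.

A sceptic asks last for the height on the energy scale fixed above. The calculation arrives at a 17.0 kcal/mol barrier above the complex of the two partners, in electronic energy at ωB97M-V/def2-TZVP//B3LYP-D3(BJ)/def2-SVP in the gas phase. The blind forecast of 13.0 kcal/mol for the barrier in electronic energy above the complex of the two partners at ωB97M-V/def2-TZVP//B3LYP-D3(BJ)/def2-SVP in the gas phase came out 4.0 kcal/mol too low.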